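What has to happen in `Cl[C:9]#[N+:5][O-:8].COC[C:7]#[N:3]>>COC[c:7]1[o:8][n:5][c:9](Cl)[n:3]1`, and how far does its computed barrier depend on the kind of calculation?

Two bonds have to be made, C9-N3 and O8-C7, and the triple bonds C9-N5 and N3-C7 each drop to a double bond. The step drawn here, read from left to right, is a 1,3-dipolar cycloaddition of a nitrile oxide to a nitrile. The nitrile oxide is a chain of three heavy atoms with a chlorine on its end: C9 carries the chlorine and is triple-bonded to N5, which bears the formal positive charge, and N5 is singly bonded to O8, which bears the formal negative charge. In the nitrile, C7 is triple-bonded to N3 and carries a methylene group that leads on to a methoxy group. New in the product is a five-membered ring, O8, N5, C9, N3, C7, with no formal charges; on it, C9 bears the chlorine and C7 the methoxymethyl group.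

The geometries come from B3LYP-D3(BJ)/def2-SVP; the barriers, electronic energies in the gas phase, count from the separated molecules. From B3LYP-D3(BJ)/def2-SVP to ωB97M-V/def2-TZVP this step's barrier goes from 5.4 kcal/mol to 8.7 kcal/mol: by +3.3 kcal/mol. In its class, 66 steps computed alike, the same change comes to +3.8 kcal/mol in the median and to between +3.1 kcal/mol and +4.5 kcal/mol in eight of ten: this step lies inside that span. With the median of the class added, the barrier at B3LYP-D3(BJ)/def2-SVP met the one at ωB97M-V/def2-TZVP within 0.7 kcal/mol in eight of ten or more of the counted steps; the same sum and allowance serve for a next step computed alike. On this step itself the barrier at B3LYP-D3(BJ)/def2-SVP lies 3.3 kcal/mol from the one at ωB97M-V/def2-TZVP; the median added brings it to 9.2 kcal/mol, 0.5 kcal/mol away: within the allowance. The 66 steps counted include this step.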